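A: Start with what is drawn. In `Fc1cc(F)cc([C:8]2=[CH:4][C@H:7]3[CH:5]=[CH:9][C@@H:3]2O3)c1` and `CC(=O)N(C)[C:8]1=[CH:4][C@@H:7]2[CH:5]=[CH:9][C@H:3]1O2` the frame is the same: an oxygen bridge joins C3 and C7, C9 and C5 carry one double bond, and C8 and C4 carry the other. One member has a 3,5-difluorophenyl group on C8, the other an acetyl(methyl)amino group. C4 bears a hydrogen.

B: So the change sits directly on a reacting atom?

A: Yes. C3-C8 and C7-C4 both break in the one step. Furan, `c1ccoc1`, leaves, and C8 and C4 remain as the alkyne carbons of `C#Cc1cc(F)cc(F)c1` and `C#CN(C)C(C)=O`.

B: What would one expect from those two groups?

A: The forecaster reasoned that the nitrogen lone pair on C8 would feed the forming triple bond. It thought the same lone pair would stabilize positive character at C8 if C3-C8 ran ahead of C7-C4. The forecaster judged the 3,5-difluorophenyl group to be a mild acceptor that would give no such help.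

B: And the acetyl group on that nitrogen?

A: It should pull on the lone pair and temper the effect. The forecaster expected the acetyl(methyl)amino member to have the lower barrier, by a gap tempered in this way.

B: The barriers, then.

A: For the energies, the level is ωB97M-V/def2-TZVP//B3LYP-D3(BJ)/def2-SVP in the gas phase and the energies are given in electronic energy, unless something else is named; a barrier is counted from the reactant at its lowest located minimum. The blind forecast that the acetyl(methyl)amino member would have the lower barrier does not hold: the barrier in electronic energy above the reactant at its lowest located minimum at ωB97M-V/def2-TZVP//B3LYP-D3(BJ)/def2-SVP in the gas phase for the 3,5-difluorophenyl member, 41.5 kcal/mol, is lower than that for the acetyl(methyl)amino member, 44.4 kcal/mol.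

B: And the gap between them?

A: The barrier in electronic energy above the reactant at its lowest located minimum at ωB97M-V/def2-TZVP//B3LYP-D3(BJ)/def2-SVP in the gas phase of the acetyl(methyl)amino member lies 2.9 kcal/mol above that of the 3,5-difluorophenyl member. The blind forecast of 3.0 kcal/mol for the gap by which the acetyl(methyl)amino member would lie below the other, both barriers taken in electronic energy above the reactant at its lowest located minimum at ωB97M-V/def2-TZVP//B3LYP-D3(BJ)/def2-SVP in the gas phase, came out 5.9 kcal/mol too large.

B: The geometries came from another level. What barriers does it give?

A: The barrier in electronic energy above the reactant at its lowest located minimum at B3LYP-D3(BJ)/def2-SVP in the gas phase for the 3,5-difluorophenyl member, 35.0 kcal/mol, is lower than that for the acetyl(methyl)amino member, 37.6 kcal/mol.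

B: Now each transition state. The group stands on C8. The bonds to ask about are C3-C8, then C7-C4. How far has each come?

A: First the terms: by bond order is meant the Wiberg bond order in the IAO basis, by charge the IAO charge, at B3LYP-D3(BJ)/def2-SVP. At the transition state of the 3,5-difluorophenyl member, C3-C8 is further along than C7-C4.

B: How do the two members compare at these breaking bonds and at the bridgeheads?

A: The two members are about the same in the mean share of their change in bond order that the two breaking bonds have made, the charge on C7 and the charge on C3, all at the transition state. Next comes how evenly the bonds change: the synchronicity at the transition state of the 3,5-difluorophenyl member, 0.80, is smaller than that at the transition state of the acetyl(methyl)amino member, 0.88.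

B: Where does each member end up?

A: On the product side, the reaction energy in electronic energy between the separate, relaxed molecules of the two sides at ωB97M-V/def2-TZVP//B3LYP-D3(BJ)/def2-SVP in the gas phase for the 3,5-difluorophenyl member, 14.9 kcal/mol, is lower than that for the acetyl(methyl)amino member, 17.1 kcal/mol.

B: And the charges on C8 and C4, the two carbons that end in the alkyne?

A: The charge on C8 at the transition state of the 3,5-difluorophenyl member, -0.06 e, is more negative than that at the transition state of the acetyl(methyl)amino member, -0.01 e. At the neighbouring atom, the charge on C4 at the transition state of the 3,5-difluorophenyl member, -0.20 e, is more positive than that at the transition state of the acetyl(methyl)amino member, -0.28 e.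

B: Does the charge on C4 at the transition state go along with the barrier here?

A: In this pair the lower barrier in electronic energy above the reactant at its lowest located minimum at ωB97M-V/def2-TZVP//B3LYP-D3(BJ)/def2-SVP in the gas phase goes with the less negative charge on C4 at the transition state.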